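What actually changes when this bicyclic ester gives off ethylene, and what barrier do I quote for it?

Start with what the drawing shows at the reacting atoms, in `COC(=O)[C:4]1=[C:5](c2ncco2)[C@H:3]2[CH:7]=[CH:2][C@@H:11]1[CH2:6][CH2:10]2>>COC(=O)[c:4]1[c:5](-c2ncco2)[cH:3][cH:7][cH:2][cH:11]1.[CH2:6]=[CH2:10]`. C4 carries a methyl ester through its carbonyl carbon, and its double-bond partner C5 carries an oxazole ring, attached through the ring carbon that lies between nitrogen and oxygen. As drawn, from left to right, this step is a retro-Diels-Alder loss of an alkene from a bicyclooctadiene to an arene.

Now take the skeleton bridge by bridge. C3 and C11 are the two bridgeheads, and each carries one hydrogen beyond its three ring bonds. Three two-carbon bridges join them. One is the double bond between C5 and C4, which bears the two substituents, with C5 attached to C3 and C4 attached to C11. The second is the double bond between C7 and C2, with one hydrogen on each carbon, C7 attached to C3 and C2 attached to C11. The third is a saturated bridge of two methylene groups, C10 attached to C3 and C6 attached to C11.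

That saturated bridge is the part that leaves. Two bonds break: C3-C10 and C11-C6. C6-C10, single in the reactant, rises to a double bond, and the two methylene carbons, each with its two hydrogens, make up ethylene. The other two bridges and the two bridgeheads remain as one ring of six carbons. Around that ring, C3-C5, C3-C7, C4-C11 and C11-C2, single in the reactant, gain double-bond character, and C5-C4 and C2-C7, double in the reactant, join them as bonds of the benzene ring. None of the bonds inside the ester group or the oxazole ring changes. The new benzene ring carries the ester on C4, the oxazole ring on the adjacent C5, and a hydrogen on each of C3, C7, C2 and C11.

B3LYP-D3(BJ)/def2-SVP for energies, geometries and harmonic frequencies alike, an ideal gas at 298.15 K and 1 atm; in this class one molecule passes through the saddle point, and barriers count from the reactant at its lowest located minimum. A Gibbs free energy of activation adds to the electronic barrier the changes in zero-point energy, thermal enthalpy and, times minus the temperature, entropy. This reaction's barrier: 29.8 kcal/mol in electronic energy, 26.8 kcal/mol in free energy; the correction is -3.0 kcal/mol. The entropy term alone comes to -0.5 kcal/mol: a single molecule keeps its translation and nearly all its rotation on the way to the saddle point. In the 113 reactions counted for this class the median correction is -3.0 kcal/mol, four in five from -3.4 kcal/mol to -2.7 kcal/mol; here it lies inside that range. Among these reactions a correction of -3.0 kcal/mol brought the electronic barrier to the one in free energy, within a margin of 0.4 kcal/mol, in at least four cases in five. Here: 26.8 kcal/mol with the median correction, 26.8 kcal/mol by the calculation: 0.0 kcal/mol apart, inside the margin.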